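`c1ccc(C[C@H:8]2[CH:9]=[CH:7][CH2:1]2)cc1>>c1ccc(C/[CH:8]=[CH:9]/[CH:7]=[CH2:1])cc1`

`c1coc([C@H:8]2[CH:9]=[CH:7][CH2:1]2)n1>>c1coc(/[CH:8]=[CH:9]/[CH:7]=[CH2:1])n1`

The two reactions shown share their class: either one, taken from left to right as drawn, is an electrocyclic ring opening of a cyclobutene.

The one change between the two structures lies on C8: the benzyl member carries a benzyl group there, and the oxazol-2-yl member carries an oxazol-2-yl group. On the left-hand side of each reaction stands a cyclobutene with that group as its one substituent. Its ring holds four carbon atoms. In ring order these are C8, C9, C7 and C1; C9-C7 is the double bond, and C1 is a methylene carbon. On the right-hand side stands an open-chain diene, with the atoms in the order C8, C9, C7, C1, the group on C8 and C1 as the methylene end. Between the two sides, C8-C1 breaks and the ring is gone. C8-C9 rises to a double bond, C7-C1 rises to a double bond, and C9-C7 drops to a single bond. In both members the changed group sits directly on an atom whose bonds change: on the left-hand side on one end of the bond that breaks, on the right-hand side on one end of the double bond C8-C9. In the benzyl member a methylene carbon stands between C8 and the phenyl ring. In the oxazol-2-yl member the ring carbon flanked by oxygen and nitrogen is bonded to C8 itself.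

Both reaction energies are defined alike: the difference between the reactant and the product, each at its lowest located minimum, with the left-hand side subtracted; two reaction energies within 1.0 kcal/mol of each other are too close to call; otherwise the more negative one is named as the lower; the level B3LYP-D3(BJ)/def2-SVP and the gas phase are common to the four reaction energies; the same structures, optimised at B3LYP-D3(BJ)/def2-SVP, are used for both kinds of energy, and the harmonic frequencies come from that level; in the free energies the temperature is 298.15 K and each molecule is an ideal gas at 1 atm.

Taken in electronic energy, the reaction energy is -12.9 kcal/mol in the benzyl member's case and -18.1 kcal/mol in the oxazol-2-yl member's; the oxazol-2-yl member's reaction energy is the lower of the two, by 5.2 kcal/mol.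

For the reaction energy in free energy the calculation returns -14.6 kcal/mol for the benzyl member and -19.0 kcal/mol for the oxazol-2-yl member: a difference of 4.4 kcal/mol, and the oxazol-2-yl member lies lower.

Run the oxazol-2-yl member's reaction forwards and the benzyl member's backwards, on paper: the energy of that exchange is the oxazol-2-yl member's reaction energy less the benzyl member's.

The shifts from electronic energy to free energy are -1.7 kcal/mol (the benzyl member) and -0.9 kcal/mol (the oxazol-2-yl member); that takes the difference from -5.2 kcal/mol to -4.4 kcal/mol: a change of 0.8 kcal/mol.

The count for this class covers 177 pairs built from 120 reactions: one reaction energy shifts by 1.2 kcal/mol and a pair's difference by 0.4 kcal/mol (median sizes); in eight pairs out of ten the difference changes by 0.7 kcal/mol at most; a lower member is named in electronic energy in 114 pairs; in free energy that member stays lower in 108, gives way in none, and the call is too close in 6; this pair is part of that count.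

For a pair of the class that was not counted, estimate the difference in free energy by the one in electronic energy; eight times out of ten the two lie within 0.7 kcal/mol; the ranking is kept in 108 of 114 ranked pairs; single reaction energies are shifted at least twice as much, 1.2 kcal/mol against 0.4 kcal/mol in the median; whether the harmonic treatment is right in itself, these counts do not say.

Held against that rule, this pair's difference changes by 0.8 kcal/mol, outside the rule's 0.7 kcal/mol; in electronic energy as in free energy, the lower reaction energy belongs to the oxazol-2-yl member.

How often such an estimate holds was counted on some computed cases of the class; for further cases it may hold less often.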